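The reacting groups of this step sit directly on benzene rings, an azide group on one and a cyano group on the other, as the drawn reaction shows: `Clc1ccc([N:7]=[N+:3]=[N-:8])cc1.Clc1cccc([C:1]#[N:2])c1>>Clc1ccc(-[n:7]2[n:3][n:8][n:2][c:1]2-c2cccc(Cl)c2)cc1`. The step drawn here, read from left to right, is a 1,3-dipolar cycloaddition of an organic azide to a cyano group. The azide `Clc1ccc([N:7]=[N+:3]=[N-:8])cc1` has N7 bonded to a ring carbon, and its chlorine stands para to that carbon. Its nitrogen chain runs N7, N3, N8 and is drawn with two double bonds, with a formal positive charge on the central N3 and a formal negative charge on the terminal N8. The second reactant, `Clc1cccc([C:1]#[N:2])c1`, has its cyano carbon C1 bonded to a benzene ring whose chlorine stands meta to that position, and C1-N2 is drawn as a triple bond. Of the four nitrogen and carbon atoms that receive new bonds, N7 and C1 each carry an aryl ring, whereas N8 and N2 carry no substituent. Two bonds form: N7-C1 joins the aryl-bearing end of the azide to the cyano carbon, and N8-N2 joins the terminal nitrogen to the cyano nitrogen. The product `Clc1ccc(-[n:7]2[n:3][n:8][n:2][c:1]2-c2cccc(Cl)c2)cc1` is a tetrazole, a five-membered ring of four nitrogens and one carbon, in the order N7, N3, N8, N2, C1. The two aryl rings stand on neighbouring ring atoms there. N3-N8 and C1-N2 are drawn in the product as ring bonds, and the formal charges of the azide are gone. All barriers rest on electronic energies from B3LYP-D3(BJ)/def2-SVP; nothing was optimised in a solvent model: the gas-phase geometries are kept, and the energy in such a model is computed on them as they are; each barrier stands above the separated molecules. This step's barrier is 22.3 kcal/mol in a conductor-like polarizable continuum model of acetonitrile and 21.3 kcal/mol in the SMD (solvation model based on density) continuum model of acetonitrile: a change of -1.0 kcal/mol. Among the steps counted for the class, 31 in all, this change of model moves the barrier by -1.6 kcal/mol in the median; -1.9 kcal/mol to -1.2 kcal/mol covers eight of ten steps; this step is one of the counted; it lies above that span. If a further step of this class is in question, take 1.6 kcal/mol off the value in the conductor-like model of acetonitrile, and the result estimates that step's barrier in the SMD model of acetonitrile, plus or minus 0.4 kcal/mol, the span's greatest distance from the median; such a margin leaves each model's own error aside. Carried out on this step, the rule gives 22.3 kcal/mol less 1.6 kcal/mol, that is 20.7 kcal/mol; computed in the SMD model of acetonitrile, the barrier is 21.3 kcal/mol, and that leaves 0.6 kcal/mol, outside the margin; with nothing taken off the gap would be 1.0 kcal/mol.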